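Groups first, straight off the drawing of `C[C:3](=[C:4]=O)/[CH:6]=[CH:9]/N>>C[C:3]1=[CH:6][CH:9](N)[C:4]1=O`: C3 and C4 are the two carbons of a ketene, with a methyl group on C3 and the oxygen on C4, while C9 carries an amino group and a hydrogen.

The bonds that change in this step: a carbon-carbon bond forms, a carbon-carbon single bond becomes a double bond and two carbon-carbon double bonds become single bonds; the members of its class, steps that start from one molecule, drawn from a public data set and recomputed here, share this pattern.

The class takes in which changing bonds share an atom and leaves out all else in a structure; in size the members go up to 10 non-hydrogen atoms.

Note to self on the reactant: it is an open chain running C4, C3, C6, C9, with the ketene at one end and the amino-bearing carbon at the other. C6 carries a hydrogen and links the ketene, through a single bond to C3, to the C6-C9 double bond. That double bond is drawn trans, with C3 and the nitrogen on opposite sides. The two chain ends, C4 and C9, are the atoms that join, and C9-C4 is the new bond. At the saddle point the reacting atoms C3, C4, C6 and C9 form a ring of four atoms. In the same step C3-C4 drops to a single bond, C3-C6 rises to a double bond and C6-C9 drops to a single bond. The product is a cyclobutenone, a ring of four carbons. In it C4 is a ketone carbon bonded to C3 and C9, C9 bears the amino group and a hydrogen, and C3 bears the methyl group and the ring double bond to C6.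

The geometries come from B3LYP-D3(BJ)/def2-SVP; the barriers, electronic energies in the gas phase, count from the minimum at the reactant end of the path.

This step's barrier is 24.0 kcal/mol at B3LYP-D3(BJ)/def2-SVP and 25.1 kcal/mol at ωB97M-V/def2-TZVP: it moves by +1.1 kcal/mol.

Eight of ten of the 388 steps of its class computed alike show a move between -0.1 kcal/mol and +2.5 kcal/mol, with a median of +1.2 kcal/mol: this step lies inside that span.

A median move of +1.2 kcal/mol is less than the scatter around it: the allowance counts for more than the median; take the barrier at B3LYP-D3(BJ)/def2-SVP of a next step computed alike and add the median of its class; the barrier at ωB97M-V/def2-TZVP should lie within 1.3 kcal/mol of that: of the steps counted, eight of ten or more bear that out.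

With nothing added this step's barriers at B3LYP-D3(BJ)/def2-SVP and at ωB97M-V/def2-TZVP lie 1.1 kcal/mol apart; adding the median gives 25.2 kcal/mol and leaves 0.1 kcal/mol: within the allowance.

This step is one of the 388 steps counted.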